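Student: Which shape does the transition state take when this diene rearranges, and how high is the barrier for each shape?

Start with what the drawing shows. The reactant is `C/[CH:4]=[CH:9]/[CH2:6][CH2:5]/[CH:1]=[CH:2]/c1ccccc1`, an open chain with a double bond at each end of a short saturated bridge. C4 carries a methyl group and C2 carries a phenyl group, and both double bonds are drawn trans. The bridge is made of the two methylene carbons C6 and C5. In the reaction the new bond C4-C2 forms, and C6-C5 breaks. C9-C6 rises to a double bond and so does C5-C1. C4-C9 drops to a single bond, and C1-C2 drops to a single bond as well. The reacting atoms form a ring of six atoms at the transition state, and that ring can be a chair or a boat. Both paths change the same bonds. They part in the product: the chair leads to `[CH2:6]=[CH:9][C@@H:4](C)[C@@H:2]([CH:1]=[CH2:5])c1ccccc1`, the boat to `[CH2:6]=[CH:9][C@H:4](C)[C@@H:2]([CH:1]=[CH2:5])c1ccccc1`, which differ in the relative configuration at C4 and C2.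

What would one say from the structures alone? A forecaster reasoned that in a chair the two allylic parts would be staggered and that C9 and C1 would be kept apart. It reasoned that in a boat these two carbons would sit eclipsed over one another, and that the hydrogens on C6 and C5 would be eclipsed too. The forecaster thought that neither substituent would force a boat, and that the open chain would set no ring constraint that could help it. The forecaster expected that the chair path would have the lower barrier, by a margin it judged typical for an open-chain diene with two end substituents.

Now the energies, with one convention: unless something else is named, an energy here is an electronic energy at ωB97M-V/def2-TZVP on geometries from B3LYP-D3(BJ)/def2-SVP in the gas phase, and a barrier is counted from the reactant at its lowest located minimum. On which shape has which barrier, the blind forecast that the chair path would have the lower barrier holds: the barrier in electronic energy above the reactant at its lowest located minimum at ωB97M-V/def2-TZVP//B3LYP-D3(BJ)/def2-SVP in the gas phase on the chair path, 39.2 kcal/mol, is lower than that on the boat path, 47.5 kcal/mol. Set side by side, the barrier in electronic energy above the reactant at its lowest located minimum at ωB97M-V/def2-TZVP//B3LYP-D3(BJ)/def2-SVP in the gas phase of the boat path lies 8.3 kcal/mol above that of the chair path. As for the size of that margin: the blind forecast of 6.0 kcal/mol for the gap by which the chair path would lie below the other, both barriers taken in electronic energy above the reactant at its lowest located minimum at ωB97M-V/def2-TZVP//B3LYP-D3(BJ)/def2-SVP in the gas phase, came out 2.3 kcal/mol too small. In the calculation, the chair path is favoured over the boat path, of the paths computed.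

The products come next, where the reaction energy in electronic energy between the separate, relaxed molecules of the two sides at ωB97M-V/def2-TZVP//B3LYP-D3(BJ)/def2-SVP in the gas phase on the chair path, 4.8 kcal/mol, and that on the boat path, 5.0 kcal/mol, are about the same.

What sets the two transition states apart? A word on terms: by bond order is meant the Wiberg bond order in the IAO basis, by charge the IAO charge, at B3LYP-D3(BJ)/def2-SVP. On their place along the path, the transition state is central in both paths. In several respects they look alike: the two paths are about the same in the mean share of their change in bond order that the two forming and breaking bonds have made, the charge on C4, the charge on C6, the charge on C5 and the charge on C2, all at the transition state. They differ in how evenly the bonds change, for the synchronicity at the boat transition state, 0.66, is smaller than that at the chair transition state, 0.82. In the boat the two bonds of the fork can be told apart: C6-C5 is further along than C4-C2 at the boat transition state.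

Finally, the barriers at the level of the geometries themselves: the barrier in electronic energy above the reactant at its lowest located minimum at B3LYP-D3(BJ)/def2-SVP in the gas phase on the boat path, 39.5 kcal/mol, is higher than that on the chair path, 33.8 kcal/mol.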